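Bonds to make and break in `C[CH:5](N)[NH:1][C:3](N)=O>>[H]/[N:1]=[C:5](\C)N.N[CH:3]=O`: C3-H5 has to form, C5-H5 and N1-C3 have to break, and C5-N1 rises to a double bond.

A class means here the same pattern of bonds that form, break or change their order, between the same elements; its members are steps of two public data sets, computed anew.

The reactant `C[CH:5](N)[NH:1][C:3](N)=O` is a single open-chain molecule, a urea with one of its two nitrogens substituted. Its carbonyl carbon C3 carries the doubly bonded oxygen, an amino group and N1. N1 is the substituted nitrogen: it bears one hydrogen and links C3 to C5. C5 is a saturated carbon with four different substituents, namely a methyl group, an amino group, H5 and N1, and the drawing gives it no configuration. No atom in the drawing carries a formal charge.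

The atom in transit is H5, which starts on C5 and ends on C3, the two carbons that N1 connects. N1 stays bonded to C5 and gives up C3. None of the bonds to the methyl group, to the two amino groups or to the oxygen is among those that change. At the saddle point C5, N1, C3 and H5 make up a ring of four atoms.

One molecule gives two. In `[H]/[N:1]=[C:5](\C)N`, which is acetamidine, the new feature is the double bond C5-N1: C5 now bears the methyl group, the amino group and N1, and N1 bears C5 and its one hydrogen. In `N[CH:3]=O`, which is formamide, the new bond is C3-H5: C3 now bears the former H5, the oxygen and the amino group.

Counted from the minimum at the reactant end of the path: electronic energies, gas phase, geometries from B3LYP-D3(BJ)/def2-SVP throughout.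

-1.3 kcal/mol: by so much this step's barrier moves from M06-2X/def2-TZVP, 80.0 kcal/mol, to ωB97M-V/def2-TZVP, 78.7 kcal/mol.

For that change the class's median is -1.1 kcal/mol over 86 steps computed alike; eight of ten lie between -2.0 kcal/mol and -0.3 kcal/mol; this step lies inside that span.

In eight of ten or more of these steps the class's median, added to the barrier at M06-2X/def2-TZVP, gave the barrier at ωB97M-V/def2-TZVP to within 0.9 kcal/mol: on a next step of the class computed alike allow for that much.

For this step too the sum came within the allowance: 78.9 kcal/mol, 0.2 kcal/mol from its barrier at ωB97M-V/def2-TZVP; with nothing added the two barriers lie 1.3 kcal/mol apart; this step is one of the 86 steps counted.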